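I read the drawing first: `CN1[CH2:1][CH:8]=[C:3](c2cccc(C#N)c2)[CH2:6]1>>Cn1[cH:1][cH:8][c:3](-c2cccc(C#N)c2)[cH:6]1.[H][H]`. A methyl group sits on the ring nitrogen. C1 and C6 flank that nitrogen. Each of them carries two hydrogens, and I name one of each pair after its carbon: H1 on C1, H6 on C6. C8 is bonded to C1 and carries one hydrogen. C3 is bonded to C6 and carries the benzene ring. That benzene ring has a cyano group meta to the link. C8 and C3 share the double bond of the reactant. The ring as drawn has five atoms. Neither the methyl group nor the aryl group holds a labelled atom. So the two named hydrogens stand on the two ring carbons next to the nitrogen, with the double bond opposite the nitrogen.

As drawn, from left to right, this step is a loss of dihydrogen from a five-membered ring (a 1,4-elimination across the ring).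

Now the bookkeeping. On the right of the arrow the ring is a pyrrole. The methyl group is still on its nitrogen, and the aryl group is still on C3. C1 and C6 each keep one hydrogen. C8 keeps its hydrogen. A separate molecule of dihydrogen stands beside the ring. I check the count: the ring carbons give up two hydrogens, and those two make up the new molecule. H1-C1 breaks. C6-H6 breaks. H1-H6 forms. That makes two bonds lost and one new. The ring bonds need a yardstick: by bond order is meant the Wiberg bond order in the IAO basis. By that yardstick C1-C8 and C3-C6 gain double-bond character, and C8-C3 drops to a single bond.

I set down next what a forecaster made of these structures. The forecaster reasoned that the gain of the new ring would offset the cost of trading two carbon-hydrogen bonds for one hydrogen-hydrogen bond. The forecaster expected the nitrogen lone pair to soften the barrier somewhat. The forecaster pictured both carbon-hydrogen bonds stretching while H1 and H6 drew close. It expected the ring electrons to reorganize in that same event. The forecaster expected the breaking and the making to run alongside each other. The forecaster reasoned that the new bond needs both hydrogens near each other, so the transition state should be central. It expected a smooth path in a single stage through that one saddle.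

Now I walk the path from the reactant end. I have three questions for it: where the top lies, how high it is, and how the bonds are ordered. Heights need a convention, and I fix it here: unless something else is named, an energy here is an electronic energy at B3LYP-D3(BJ)/def2-SVP in the gas phase, and a barrier is counted from the minimum at the reactant end of the path.

I stop on the way up. I look at the three bonds around the two named hydrogens, each by its length and its order. 26% into the stretch of the path in which the bonds change, the electronic energy at B3LYP-D3(BJ)/def2-SVP in the gas phase stands at 42.6 kcal/mol above the minimum at the reactant end of the path; H1-H6 is 1.28 Å long (bond order 0.24), H1-C1 is 1.42 Å long (0.62), C6-H6 is 1.39 Å long (0.64).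

I keep going to the top. Where does it lie? The transition state lies at 36% of the stretch of the path in which the bonds change. On the position of that saddle, the blind forecast that the transition state would be central holds: judged by how far the bond changes have come, the transition state is central.

How high is it? The climb comes out as a barrier in electronic energy above the minimum at the reactant end of the path at B3LYP-D3(BJ)/def2-SVP in the gas phase that comes to 45.6 kcal/mol. Beside it stands a barrier in electronic energy above the minimum at the reactant end of the path at ωB97M-V/def2-TZVP//B3LYP-D3(BJ)/def2-SVP in the gas phase that comes to 47.8 kcal/mol. The blind forecast of 42.0 kcal/mol for the barrier in electronic energy above the minimum at the reactant end of the path at B3LYP-D3(BJ)/def2-SVP in the gas phase lies 3.6 kcal/mol under the calculated value.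

Next comes the sequence. I take the two breaking bonds as a pair. Along the path H1-C1 and C6-H6 change together. At the transition state, H1-C1 and C6-H6 are about equally far along. Now I want the midpoint of each change on one common scale. H1-C1 reaches half of its change at 36% of the stretch of the path in which the bonds change. C6-H6 reaches half of its change at 37% of that stretch. H1-H6 reaches half of its change at 41% of that stretch. What about the new bond against a breaking one? The blind forecast that the two bonds would change together along the path holds: along the path H1-C1 and H1-H6 change together. The shape of the whole route: the forecast that the path would run in one stage holds: the path runs in one stage.

One stop remains. I go to the edge of the stretch where the bonds change and look at the same three bonds once more. 99% into the stretch of the path in which the bonds change, the electronic energy at B3LYP-D3(BJ)/def2-SVP in the gas phase stands at 14.1 kcal/mol above the minimum at the reactant end of the path; H1-H6 is 0.77 Å long (bond order 0.93), H1-C1 is 2.15 Å long (0.04), C6-H6 is 2.13 Å long (0.05). At 99% of that stretch the path is not yet at its end: the energy there lies 11.7 kcal/mol above the minimum at the product end of the path. The step carries a reaction energy of 2.4 kcal/mol in electronic energy between the minima at the two ends of the path at B3LYP-D3(BJ)/def2-SVP in the gas phase.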